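Let's begin with what the forecaster could see, and what it could not. It had the structures, the bonds that change, the level, the medium and the question, and it had not one number from the calculation. You start from the same drawing: `CC(C)(c1ccccc1F)[CH:6]=[O+:9][BH3-:4]>>CC(C)(c1ccccc1F)[CH2:6][O:9][BH2:4]`.

The step drawn here, read from left to right, is a hydride shift from boron to carbon in the Lewis adduct of a borane and a carbonyl compound.

Read the left side with me. B4 is bonded to O9 and carries H4 and two further hydrogens. O9 is drawn with a formal positive charge, and B4 with a formal negative charge. C6 is double-bonded to O9 and also carries one hydrogen and a quaternary carbon, and that carbon holds two methyl groups and an ortho-fluorophenyl ring. Now read the right side. The former H4 is bonded to C6, so H4-C6 forms and B4-H4 breaks. C6-O9 drops to a single bond.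

What would you predict from that drawing alone? The forecaster reasoned that the positive oxygen should leave C6 strongly electrophilic. It reasoned that the negative boron should offer H4 as a hydridic hydrogen. The forecaster expected a facile transfer because the two ends would be held close together. The forecaster argued that their charges would already lie in the right sense. The forecaster reasoned that an exergonic step through a tight ring should have an early transition state. At that point B4-H4 should be stretched, and H4-C6 should still be long.

Now let's turn to the calculation. It locates a transition state with a single imaginary frequency of 235i cm-1. The path has a single stage. What does the atomic motion in that mode consist of? Of the stretching of the two forming and breaking bonds in the imaginary mode, H4-C6 makes up 99%, and of the stretching of the two forming and breaking bonds in the imaginary mode, B4-H4 makes up 1%.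

Take the bond that must break. The path opens with B4-H4 measuring 1.22 Å at the reactant end of the path, and the saddle region brings B4-H4 measuring 1.24 Å at the transition state. The forecast of 1.35 Å for B4-H4 came out 0.11 Å too long.

And the bond that must form? The path ends with H4-C6 measuring 1.10 Å at the product end of the path, and the computed geometry of the transition state has H4-C6 measuring 2.09 Å at the transition state. The forecast of 1.45 Å for H4-C6 came out 0.64 Å too short.

Geometry is settled, so you can ask about energy. How much does the step release, and how high is the climb? Keep the convention in mind: barriers are counted from the reactant at its lowest located minimum; unless something else is named they are given in free energy (harmonic, 1 atm), in the gas phase, at ωB97M-V/def2-TZVP//B3LYP-D3(BJ)/def2-SVP. Across the whole step, the calculation yields a reaction energy of -36.3 kcal/mol in free energy (harmonic, 1 atm) between the separate, relaxed molecules of the two sides at ωB97M-V/def2-TZVP//B3LYP-D3(BJ)/def2-SVP in the gas phase. For the climb it yields a barrier in free energy (harmonic, 1 atm) above the reactant at its lowest located minimum at ωB97M-V/def2-TZVP//B3LYP-D3(BJ)/def2-SVP in the gas phase that comes to 12.7 kcal/mol. The blind forecast of 8.0 kcal/mol for the barrier in free energy (harmonic, 1 atm) above the reactant at its lowest located minimum at ωB97M-V/def2-TZVP//B3LYP-D3(BJ)/def2-SVP in the gas phase came out 4.7 kcal/mol too low.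

What about the electrons? For this part, note that charges are IAO charges and bond orders are Wiberg bond orders in the IAO basis, at B3LYP-D3(BJ)/def2-SVP. Look at the atoms one at a time. Compare 0.28 e on C6 at the reactant end of the path with 0.32 e on C6 at the transition state. Compare -0.25 e on B4 at the reactant end of the path with -0.20 e on B4 at the transition state. Compare -0.02 e on H4 at the reactant end of the path with -0.03 e on H4 at the transition state.

Now the bonds themselves. The two drawn as forming and breaking appear as H4-C6 with a bond order of 0.06 and B4-H4 with a bond order of 0.88. Around O9 you find C6-O9 with a bond order of 1.52 and B4-O9 with a bond order of 0.54.

How far has the step come at this point? H4-C6 stands at 4% of its change in bond order, and B4-H4 stands at 9% of its change in bond order. The two forming and breaking bonds have made 7% of their change in bond order on average.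

So what kind of transition state is this? The blind forecast that the transition state would be early holds: this is an early transition state.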